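Student: How high is the barrier when `[H]/N=C(\N)NC(N)=O` splits into `N=C(N)N` and `N=C=O`, and how close would I come if I had only the drawings to go by?

A good way to answer is to follow somebody who tried exactly that. A forecaster was handed the structures, the list of bonds that change, the method and the question. No energy, no length and no bond order of the calculation was shown to it.

Let us look at what the drawings say. In the labelled reactant `[H]/N=[C:4](\N)[NH:8][C:7](=O)[NH2:5]`, the carbon C4 carries an imine nitrogen, an amino group and the bridging nitrogen N8. N8 leads on to the carbonyl carbon C7, and C7 bears the oxygen and the terminal amino nitrogen N5. The products need three changes. C4-N5 forms. N8-C4 breaks. C7-N5 breaks. The amino nitrogen N5 is thus handed from C7 to C4, and what is left of the urea part is the fragment made of N8, C7 and the oxygen. The reacting atoms C4, N8, C7 and N5 close a ring of four atoms at the transition state.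

From here the forecaster reasoned that a shift around so tight a ring would be electronically awkward. It argued that N5 would have to keep partial bonding to both carbons while N8 lets go of C4, and that orbital overlap should be poor in such an arrangement. The forecaster thought the oxygen on C7 and the amino groups on C4 would stabilise the two developing fragments, but that this help could not remove the intrinsic cost. A high climb was therefore expected, somewhat eased by the nitrogens. For the geometry, the forecaster reasoned that the new bond from N5 to C4 should still be long, since C4 would keep double-bond character to its other nitrogens and N5 would have to approach from the side. The bond from N8 to C4 was expected to be clearly stretched from its resting length, since the forecaster pictured N8 as already turning into the nitrogen of the departing fragment. With making and breaking both partway through, the forecaster judged that the transition state would be central.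

Now to the calculation, starting with geometry. The optimised saddle point has a single imaginary frequency of 540i cm-1, and the path runs in one stage. For the new bond it shows C4-N5 at 1.71 Å at the transition state, on the way to C4-N5 at 1.40 Å at the product end of the path. The blind forecast of 1.95 Å for C4-N5 at the transition state came out 0.24 Å too long.

Next comes the bond to the bridging nitrogen. It starts as N8-C4 at 1.40 Å at the reactant end of the path, and the saddle point has N8-C4 at 1.72 Å at the transition state. On this length, the forecast of 1.70 Å for N8-C4 came out 0.02 Å too short, which counts as a hit.

The third bond is the one between the carbonyl carbon and the migrating nitrogen. Here the structures give C7-N5 at 1.38 Å at the reactant end of the path and C7-N5 at 1.52 Å at the transition state.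

How far has each bond come in electronic terms? A word on definitions: the bond orders are of Wiberg's kind, in the IAO basis and the charges are IAO charges, at B3LYP-D3(BJ)/def2-SVP. By that count, C4-N5 has covered 55% of the way to its product bond order at the transition state, and N8-C4 has covered 46% of the way to its product bond order. For the remaining bond, C7-N5 has covered 30% of the way to its product bond order. Over all of them, the three forming and breaking bonds have made 44% of their change in bond order on average. As to where the saddle point lies between the two ends, the blind forecast that the transition state would be central holds: the transition state is central.

That leaves your actual question, the energy. The convention is this: the level is ωB97M-V/def2-TZVP//B3LYP-D3(BJ)/def2-SVP in the gas phase and the energies are given in electronic energy, unless something else is named; a barrier is counted from the minimum at the reactant end of the path. The splitting itself comes with a reaction energy of 15.6 kcal/mol in electronic energy between the minima at the two ends of the path at ωB97M-V/def2-TZVP//B3LYP-D3(BJ)/def2-SVP in the gas phase. The climb to the four-membered saddle point comes out as a 64.5 kcal/mol barrier in electronic energy above the minimum at the reactant end of the path at ωB97M-V/def2-TZVP//B3LYP-D3(BJ)/def2-SVP in the gas phase. Set against that number, the blind forecast of 49.0 kcal/mol for the barrier in electronic energy above the minimum at the reactant end of the path at ωB97M-V/def2-TZVP//B3LYP-D3(BJ)/def2-SVP in the gas phase came out 15.5 kcal/mol too low.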